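`CC(=O)O[CH2:9][CH2:1][Se@:7](C)=[O:4]`

Which bonds among H9, O4, C9, C1 and Se7 have to be made and broken in `CC(=O)O[CH2:9][CH2:1][Se@:7](C)=[O:4]>>CC(=O)O[CH:9]=[CH2:1].C[Se:7][OH:4]`?

As drawn, from left to right, this step is a selenoxide syn elimination.

How many bonds change? One bond forms, H9-O4. Two bonds break, H9-C9 and C1-Se7. Two further bonds remain in place with a new order: C9-C1 rises to a double bond, and Se7-O4 drops to a single bond.

What is the starting molecule? It is `CC(=O)O[CH2:9][CH2:1][Se@:7](C)=[O:4]`, a single molecule and an ester of acetic acid. The ester oxygen stands on C9, which also bears H9, one other hydrogen and C1. C1 bears two hydrogens and Se7. Se7 bears a methyl group, C1 and O4, and the drawing gives it a defined configuration as a stereocentre. As drawn, every species is neutral, with no formal charge on any atom.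

How do the reacting atoms lie in the drawn molecule? They form an open chain, with H9 at one end and O4 at the other: H9, C9, C1, Se7, O4. At the saddle point these atoms form a ring of five atoms.

Does anything outside these atoms change a bond? The ester oxygen stays on C9, the acetyl part stands unchanged on both sides, the other hydrogens on C9 and C1 stay in place, and the methyl group stays on Se7.

What are the products? There are two molecules: the vinyl ester `[CH2:1]=[CH:9]OC(C)=O`, with its new carbon-carbon double bond, and `C[Se:7][OH:4]`, in which Se7 bears the methyl group and a hydroxyl group made up of O4 and the former H9.

In this class one molecule passes through the saddle point; level, geometries and harmonic frequencies: B3LYP-D3(BJ)/def2-SVP; an ideal gas, 298.15 K, 1 atm; barriers count from the reactant at its lowest located minimum.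

Added here are the changes in zero-point energy and thermal enthalpy and the entropy term, which is minus the temperature times the change in entropy.

This reaction's barrier: 22.3 kcal/mol in electronic energy, 17.8 kcal/mol in free energy; the correction is -4.5 kcal/mol.

By itself the entropy term is -0.7 kcal/mol: on one molecule's way to the saddle point, translation and nearly all rotation stay as they were.

69 reactions counted for the class: a median correction of -3.6 kcal/mol, four in five between -4.3 kcal/mol and -3.0 kcal/mol; here it lies under that range.

What to try on a further reaction of the class: take off 3.6 kcal/mol, allow a margin of 0.7 kcal/mol; at least four cases in five stayed inside that.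

For this reaction the median correction gives 18.7 kcal/mol, the computed barrier 17.8 kcal/mol: a gap of 0.9 kcal/mol, outside the margin.

How often such an estimate holds was counted on some computed cases of the class; for further cases it may hold less often.

With the geometries unchanged, a better level, ωB97M-V/def2-TZVP, gives this step an electronic barrier of 31.5 kcal/mol.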